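The structures as drawn already say a good deal about this case. The first partner is `[CH:1]#[N+:7][CH2-:6]`, a chain of three heavy atoms. C1 at one end carries a single hydrogen and is triple-bonded to N7, which bears a formal positive charge. N7 is joined to C6, a methylene end with a formal negative charge. The second partner is a six-membered carbon ring with one double bond and an ethyl group on one carbon of that double bond. Its labelled form, `CC[C:8]1=[CH:5]CCCC1`, puts the ethyl group on C8 and a hydrogen on C5. Next to C8 stand the methylene of the ethyl group and a ring methylene, and next to C5 stands one ring methylene.

Each end of the chain has to reach one carbon of the double bond, and those two carbons differ, so two pairings exist. Path 1 joins C1 to C8 and C6 to C5: `[CH:1]#[N+:7][CH2-:6].CC[C:8]1=[CH:5]CCCC1>>CC[C@@:8]12CCCC[C@@H:5]1[CH2:6][N:7]=[CH:1]2`. Its product is `CC[C@:8]12[CH:1]=[N:7][CH2:6][C@H:5]1CCCC2`. Path 2 pairs the atoms the other way, C1 to C5 and C6 to C8: `[CH:1]#[N+:7][CH2-:6].CC[C:8]1=[CH:5]CCCC1>>CC[C@:8]12CCCC[C@H:5]1[CH:1]=[N:7][CH2:6]2`. Its product is `CC[C@:8]12CCCC[C@H:5]1[CH:1]=[N:7][CH2:6]2`. Two bonds form on each path. Each product holds a five-membered ring fused to the six-membered carbon ring. In either product the link between C8 and C5 drops to a single bond, the triple bond between C1 and N7 drops to a double bond, and C8 ends up bonded to four carbons.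

From these structures the forecaster reasoned that the pairing at C8 would be the point at issue. The forecaster judged that C1 with its single hydrogen would approach C8 with a compact lobe. The methylene end C6 with its two hydrogens was thought to be the poorer partner for that carbon. The forecaster also reasoned that the frontier density of the bent dipole would sit on C1. A match of C1 with the polarizable C8 should then be the good one, and C6 would close the ring at C5. Path 2 would have to push the methylene end into the ethyl-bearing carbon. The forecaster expected that path 1 would have the lower barrier.

Unless something else is named, an energy here is an electronic energy at ωB97M-V/def2-TZVP on geometries from B3LYP-D3(BJ)/def2-SVP in the gas phase and a barrier is counted from the separated molecules. As for the two barriers, the blind forecast that path 1 would have the lower barrier does not hold: the barrier in electronic energy above the separated molecules at ωB97M-V/def2-TZVP//B3LYP-D3(BJ)/def2-SVP in the gas phase on path 2, 13.1 kcal/mol, and that on path 1, 14.0 kcal/mol, are about the same.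

Each of these barriers belongs to a saddle point, and the geometry of each can be taken in turn. Path 1 comes up for inspection now. C1-C8 at the transition state of path 1, 2.43 Å, and C6-C5, 2.45 Å, are about the same. For the progress of the forming bonds, the bond orders are of Wiberg's kind, in the IAO basis, at B3LYP-D3(BJ)/def2-SVP. By that measure, C6-C5 and C1-C8 are about equally far along at the transition state of path 1. Turning to path 2, C1-C5 at the transition state of path 2, 2.41 Å, and C6-C8, 2.38 Å, are about the same. At the transition state of path 2, C6-C8 and C1-C5 are about equally far along.

Set side by side, the saddle points give one account: the transition state is early in both paths, and the two paths are about the same in the mean share of their change in bond order that the two forming bonds have made and the synchronicity, all at the transition state.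

The energies can now be set against each other directly. The barrier in electronic energy above the separated molecules at ωB97M-V/def2-TZVP//B3LYP-D3(BJ)/def2-SVP in the gas phase of path 1 and that of path 2 lie 0.9 kcal/mol apart, which counts as about the same. On these barriers, path 2 and path 1 lie too close to name a winner.

The far end of each path comes next. Path 1 has a reaction energy of -72.2 kcal/mol in electronic energy between the separate, relaxed molecules of the two sides at ωB97M-V/def2-TZVP//B3LYP-D3(BJ)/def2-SVP in the gas phase on path 1. Path 2 has a reaction energy of -73.2 kcal/mol in electronic energy between the separate, relaxed molecules of the two sides at ωB97M-V/def2-TZVP//B3LYP-D3(BJ)/def2-SVP in the gas phase on path 2.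

One comparison of barriers remains. The barrier in electronic energy above the separated molecules at B3LYP-D3(BJ)/def2-SVP in the gas phase on path 2, 10.1 kcal/mol, and that on path 1, 11.0 kcal/mol, are about the same.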